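The case for discussion is a single drawn structure, `Nc1ncncc1-c1cc[n:1][c:6]2c1c[n:8][n:5]2-[c:3]1[c:2]([F:7])cc(F)c[c:9]1[F:4]`, and it is best read from the amino end. The numbers come from OrbMol v2, a neural network potential. The amino group sits on a pyrimidine, a six-membered ring with two ring nitrogens. The carbon beside the amino-bearing carbon carries a single bond to a second six-membered ring, a pyridine whose ring nitrogen is N1. That pyridine shares an edge with a five-membered ring holding the adjacent nitrogens N5 and N8, and C6 is the shared carbon bonded to both N1 and N5. The walk ends at N5, which carries a phenyl ring through C3, and that phenyl ring has three fluorine substituents. The amino pyrimidine lies at the far side of the fused system, well away from N5, and the discussion can set it aside.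

The motion is a turn about the bond between two aromatic rings, through the plane. Next to the axis, C6 belongs to a fused ring, N8 is bare, C9 bears a fluorine and C2 bears a fluorine. Going through the plane brings C6 past C2 and N8 past C9. The drawing leaves several matters open. How far does the phenyl ring stand out of the plane of the fused rings at each stationary point? How near do the fluorines come to the ring nitrogens during the passage? Do the axis bond and the angles around it respond? What does the crossing cost, and do the two minima lie at the same energy? A turn in the opposite sense meets the same kinds of group, as one ring is alike on both sides of the axis.

The dihedral description comes first. In the first minimum the twist about N5-C3 is about 70°, at the transition state 1°, in the second minimum about 70°. At the transition state the dihedral angle C6-N5-C3-C9 comes to 179°. Attention then moves to the two edges of the passage. At the transition state, where C6 meets C2, N1···F7 is down to 2.52 Å. Where N8 passes C9, N8···F4 closes to 2.49 Å at the transition state. The framework around the axis also takes part. N5-C3 goes from 1.41 Å in the first minimum to 1.43 Å at the transition state and to 1.41 Å in the second minimum. The angle N5-C3-C2 goes from 121° in the first minimum to 125° at the transition state and to 121° in the second minimum.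

Gas-phase electronic energy is meant, and barriers count from the starting form.

The crossing carries a 14.9 kcal/mol barrier.

Only one starting conformer was followed.

Start and end differ by 0.1 kcal/mol and count as level.

The potential copies ωB97M-V/def2-TZVPD.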